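I start with what the forecaster could see. It saw the two structures, the bonds that change, the level, the medium and what was asked. It saw no number of the calculation. I lay the step out the same way: `C[CH:9]=[N+:6]=[N-:3].COC[C:7](C)=[CH2:1]>>COC[C@:7]1(C)[N:3]=[N:6][C@H:9](C)[CH2:1]1`. The step drawn here, read from left to right, is a 1,3-dipolar cycloaddition of a diazo compound to an alkene. Partner A is `C[CH:9]=[N+:6]=[N-:3]`, which bears N3, N6 and C9, and partner B is `[CH2:1]=[C:7](C)COC`, which bears C1 and C7.

I read the drawing. C9 carries a methyl group and one hydrogen. It is joined to N6, and N6 is joined to N3. C7 carries a methyl group and a methoxymethyl group. C1 is the bare methylene end of the double bond. Two bonds form: C9-C1 and N3-C7. C1-C7 drops to a single bond, and so does C9-N6. The product ring has five atoms: C1, C7, N3, N6 and C9.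

Now I follow the forecast, one commitment at a time. What would each end of the dipole do? The forecaster reasoned that C9 would be the nucleophilic end. It expected C1 to accept electron density while C7 would build up cationic character. The forecaster reasoned that the two substituents on C7 would make N3-C7 the slower contact to develop. It expected C9-C1 to be the more advanced bond at the transition state, with N3-C7 still the longer distance.

How high would the climb be? The forecaster judged that the alkene would be neither strongly activated nor strongly deactivated. It thought that the methyl group on C9 would help a little and that the substituents on C7 would add cost. The forecaster inferred a figure for the barrier above the complex of the two partners from those effects.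

What would the saddle point look like? The forecaster reasoned that the reaction should be strongly exothermic, since two sigma bonds would replace two pi bonds. It concluded that the transition state would look like the reactants and would therefore be early.

I turn to the calculation. The setting, unless another is named: electronic energy, PBE0-D3(BJ)/def2-TZVP//B3LYP-D3(BJ)/def2-SVP, the gas phase, with a barrier measured from the complex of the two partners.

I begin with the saddle point itself. The calculation locates it with a single imaginary frequency of 446i cm-1. The path runs in one stage.

What does it cost to get there? Each partner pays for its distortion. Here the electronic distortion energy of partner A at B3LYP-D3(BJ)/def2-SVP in the gas phase, 17.6 kcal/mol, is larger than that of partner B, 6.9 kcal/mol. The two distorted partners then meet with an electronic interaction energy of -13.8 kcal/mol between the two distorted partners at the transition state at B3LYP-D3(BJ)/def2-SVP in the gas phase. The 17.6 kcal/mol of electronic energy to distort partner A, the 6.9 kcal/mol of electronic energy to distort partner B and the electronic interaction energy of -13.8 kcal/mol between them add up to the barrier of 10.7 kcal/mol in electronic energy above the separated molecules at B3LYP-D3(BJ)/def2-SVP in the gas phase. The orbitals belong at this point too. For the two possible pairings, the gap from the HOMO of partner A to the LUMO of partner B at B3LYP-D3(BJ)/def2-SVP, 5.9 eV, and the gap from the HOMO of partner B to the LUMO of partner A at B3LYP-D3(BJ)/def2-SVP, 5.8 eV, are about the same.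

Now the climb from the complex. The calculation arrives at a 15.2 kcal/mol barrier in electronic energy above the complex of the two partners at PBE0-D3(BJ)/def2-TZVP//B3LYP-D3(BJ)/def2-SVP in the gas phase. The blind forecast of 18.0 kcal/mol for the barrier in electronic energy above the complex of the two partners at PBE0-D3(BJ)/def2-TZVP//B3LYP-D3(BJ)/def2-SVP in the gas phase came out 2.8 kcal/mol too high.

I look across the whole step. It comes with a reaction energy that comes to -37.2 kcal/mol in electronic energy between the minima at the two ends of the path at PBE0-D3(BJ)/def2-TZVP//B3LYP-D3(BJ)/def2-SVP in the gas phase.

Next I take the forming bonds, one at a time. The finished ring has a C9-C1 distance of 1.54 Å at the product end of the path and an N3-C7 distance of 1.51 Å. I go back to the saddle point. Next comes a C9-C1 distance of 2.24 Å at the transition state. The forecast of 2.20 Å for C9-C1 came out 0.04 Å too short, which counts as a hit. The other contact stands at an N3-C7 distance of 2.33 Å. The forecast of 2.50 Å for N3-C7 came out 0.17 Å too long.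

One more question remains, and it needs a definition. Bond orders are Wiberg bond orders in the IAO basis and charges are IAO charges, at B3LYP-D3(BJ)/def2-SVP. How far have the new bonds come? In the optimised structure, the bond order of N3-C7 at the transition state, 0.25, is smaller than that of C9-C1, 0.34. The bonds of the partners stand at C9-N6 with a bond order of 1.29 at the transition state, C1-C7 with a bond order of 1.57 and N6-N3 with a bond order of 2.27. I now put the progress of each new bond in words. C9-C1 has made 35% of its change in bond order, and N3-C7 has made 27% of its change in bond order. On average the two forming bonds stand at 31% of their change in bond order. The computed structure has a synchronicity of 0.88 at the transition state. The blind forecast that the transition state would be early holds: the saddle point is early.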